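On seeing `C[C:9](=[C:3]=N)/[CH:6]=[CH:7]/N` and `[H]/N=[C:3]1/[C:9](C)=[CH:6][CH:7]1N`, the forecaster thought of a ring closure of four electrons. It pictured the cumulated unit as one partner and the enamine double bond as the other. In the drawn structures C7-C3 forms, and a ring of four atoms closes with the imine nitrogen left outside it. C9-C3 drops to a single bond, C9-C6 rises to a double bond, and C6-C7 drops to a single bond. Nothing is cut.

What would the closure cost? The forecaster reasoned that the price should lie in bending the cumulene, in twisting the two ends toward each other and in making the small ring. It thought that the central carbon of the cumulene would accept electrons and that the amino group would push density toward the enamine end. The forecaster argued that this polar character should ease the climb. Against this the forecaster assumed a penalty from the small ring and from the conjugation given up, and its barrier was guessed with both sides in view.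

How far apart would the two carbons stand at the saddle point? The forecaster reasoned that closures to small rings should reach the top with the ends still well separated. It thought that the donor would let bonding set in somewhat sooner. The forecaster judged that such a distance would lie midway between the open and the closed form, so the saddle point was expected to be central.

Now the calculation, geometry to begin with. As for the course of the closure, the path runs in one stage. The calculation gives C7-C3 measuring 2.15 Å at the transition state, and the forecast of 2.15 Å for C7-C3 came out exactly right, which counts as a hit. In the closed ring the calculation gives C7-C3 measuring 1.57 Å at the product end of the path.

How much bonding is there at that distance? A word on definitions comes here: bond orders are Wiberg bond orders in the IAO basis and charges are IAO charges. The saddle point shows a bond order of 0.42 for C7-C3 at the transition state. Around the ring it shows a bond order of 1.33 for C9-C3, a bond order of 1.46 for C9-C6 and a bond order of 1.28 for C6-C7.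

How high is the climb? For the energies, the level is B3LYP-D3(BJ)/def2-SVP in the gas phase and the energies are given in electronic energy, unless something else is named; a barrier is counted from the minimum at the reactant end of the path. Across the whole step the calculation gives a reaction energy of 1.5 kcal/mol in electronic energy between the minima at the two ends of the path at B3LYP-D3(BJ)/def2-SVP in the gas phase. For the climb itself the calculation gives a 25.2 kcal/mol barrier in electronic energy above the minimum at the reactant end of the path at B3LYP-D3(BJ)/def2-SVP in the gas phase. On the barrier: the blind forecast of 27.0 kcal/mol for the barrier in electronic energy above the minimum at the reactant end of the path at B3LYP-D3(BJ)/def2-SVP in the gas phase came out 1.8 kcal/mol too high, which counts as a hit.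

Where on the way does the saddle point lie? By the calculation's bond orders, C7-C3 has made 43% of its change in bond order at the transition state. On the position of the saddle point: the blind forecast that the transition state would be central holds: the saddle point is central.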